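`O=[c:6]1[o:8][n:5][c:1](-[c:7]2ccc(Oc3ccccc3)cc2)[o:4]1>>O=[C:6]=[O:8].c1ccc(Oc2cc[c:7]([N:5]=[C:1]=[O:4])cc2)cc1`

`O=[N+]([O-])c1ccc(-c2cc[c:7](-[c:1]3[n:5][o:8][c:6](=O)[o:4]3)cc2)cc1>>O=[C:6]=[O:8].O=[N+]([O-])c1ccc(-c2cc[c:7]([N:5]=[C:1]=[O:4])cc2)cc1`

Taken from left to right as drawn, the one reaction is a loss of carbon dioxide from a dioxazolone to an isocyanate (the Lossen type) and so is the other.

The phenoxy member and the 4-nitrophenyl member share one reacting part, and the labels mark the same atoms in both. The left-hand side of each reaction is a single molecule that carries a five-membered ring. That ring runs through C6, O8, N5, C1 and O4 and closes from O4 back to C6; C6 also bears a carbonyl oxygen, and C1 is joined to C7 of a benzene ring. The right-hand side of each reaction is two molecules: carbon dioxide, built from C6, O8 and the carbonyl oxygen, and an aryl isocyanate, in which C7 carries the chain N5, C1, O4. One bond is new: C7-N5 forms. Three bonds are gone: C7-C1, N5-O8 and C6-O4 break. C1-O4 rises to a double bond, and O8-C6 rises to a double bond. The one changed group stands on the ring carbon opposite C7, para to it. In the phenoxy member that group is phenoxy, attached through its oxygen; in the 4-nitrophenyl member it is 4-nitrophenyl, attached through a ring carbon, with the nitro group para on the outer ring. On each side of each reaction the group stands on no atom whose bonds change and next to none: the benzene ring lies between it and C7.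

Two reaction energies within 1.0 kcal/mol of each other are too close to call; otherwise the more negative one is named as the lower; what is compared throughout is the reaction energy at B3LYP-D3(BJ)/def2-SVP in the gas phase; for both members the reaction energy is taken between the separate, relaxed molecules of the two sides, right-hand side less left-hand side; reactants and products keep the structures optimised at B3LYP-D3(BJ)/def2-SVP, where their harmonic frequencies are computed as well; free energy is meant at 298.15 K, with each molecule as an ideal gas at 1 atm; where one molecule becomes two, vibration is traded for the free motion of a further molecule, and the entropy so gained puts the reaction energy in free energy below the electronic one. In electronic energy the reaction energy of the phenoxy member is -39.4 kcal/mol and that of the 4-nitrophenyl member -41.6 kcal/mol, so that the 4-nitrophenyl member lies 2.2 kcal/mol lower. The reaction energies in free energy are -53.0 kcal/mol (the phenoxy member) and -55.6 kcal/mol (the 4-nitrophenyl member): a difference of 2.6 kcal/mol, and the 4-nitrophenyl member lies lower. The difference, the 4-nitrophenyl member's reaction energy less the phenoxy member's, is what a formal exchange would cost or give: the 4-nitrophenyl member's reaction forwards together with the phenoxy member's backwards. From electronic energy to free energy, -13.6 kcal/mol is the shift of the phenoxy member's reaction energy and -14.0 kcal/mol that of the 4-nitrophenyl member's; the difference between the two changes by 0.4 kcal/mol, from -2.2 kcal/mol to -2.6 kcal/mol. For this class the count runs over 269 pairs, which draw on 190 reactions: 0.3 kcal/mol is the median size of a difference's change, 14.1 kcal/mol that of a reaction energy's shift; in eight pairs out of ten the change is 0.6 kcal/mol or less; for the 104 pairs that can be ranked in electronic energy, the ranking in free energy is the same in 93, reversed in none and too close to call in 11; this pair is part of that count. If a further pair from the class is to be judged, the difference in electronic energy is kept as the estimate in free energy, with 0.6 kcal/mol either way covering eight cases out of ten; the ranking is kept in 93 of 104 ranked pairs; one reaction energy alone shifts by 14.1 kcal/mol in the median, at least double the 0.3 kcal/mol of a difference; the accuracy of the harmonic treatment is not what these counts test. In this pair the difference changes by 0.4 kcal/mol, within the rule's 0.6 kcal/mol; in electronic energy as in free energy, the lower reaction energy belongs to the 4-nitrophenyl member.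

How often such an estimate holds was counted on some computed cases of the class; for further cases it may hold less often.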